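How does the step `C[C@@H:2]1[CH:6]=[C:3](C=O)[O:9]1>>C/[CH:2]=[CH:6]/[C:3](C=O)=[O:9]` run, and how high is its barrier?

Let us begin with the bonds that have to be made and broken. O9-C2 breaks. O9-C3 rises to a double bond, C6-C2 rises to a double bond, and C3-C6 drops to a single bond. Of these four, one bond is lost outright, and the other three keep their atoms joined.

Now read the drawing atom by atom. On the left stands a four-membered ring of three carbons and one oxygen, with one double bond in it. C2 is a stereocentre; it is bonded to O9 and C6, and it bears the methyl group. C6 carries one hydrogen and links C2 to C3. C3 bears the formyl group and is bonded to O9 as well. On the right the ring is gone: an open chain runs from the methyl group to the formyl group, and O9 is bonded to C3 alone. Two carbonyl groups now stand next to each other, and the methyl group and the formyl group appear on both sides of the arrow.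

The step drawn here, read from left to right, is a four-electron ring opening of a 2H-oxete.

Several things are open, and we can take them one at a time along the path. The numbers come with a convention: barriers are counted from the minimum at the reactant end of the path; unless something else is named they are given in electronic energy, in the gas phase, at B3LYP-D3(BJ)/def2-SVP. Charges are IAO charges and bond orders are Wiberg bond orders in the IAO basis.

In how many stages do the bonds change? Along the path the bonds change in one stage.

Where does O9-C2 stand on the way up? 24% into the stretch of the path in which the bonds change, the electronic energy at B3LYP-D3(BJ)/def2-SVP in the gas phase stands at 18.2 kcal/mol above the minimum at the reactant end of the path; O9-C2 is 1.78 Å long (bond order 0.75).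

Where does the transition state lie? The transition state comes at 52% of the stretch of the path in which the bonds change. Judged by how far the bond changes have come, the transition state is central.

Where on the stretch does O9-C2 reach its midpoint? O9-C2 is half changed at 54% of the stretch of the path in which the bonds change.

Look again at O9-C2: 52% into the stretch of the path in which the bonds change, the electronic energy at B3LYP-D3(BJ)/def2-SVP in the gas phase stands at 23.3 kcal/mol above the minimum at the reactant end of the path; O9-C2 is 1.98 Å long (bond order 0.52). The point at 52% of that stretch is not the path's end: its energy stands 50.2 kcal/mol above the minimum at the product end of the path. The step as drawn has a reaction energy of -26.9 kcal/mol in electronic energy between the minima at the two ends of the path at B3LYP-D3(BJ)/def2-SVP in the gas phase.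

How high, then, is the barrier? The calculation finds a barrier of 23.3 kcal/mol in electronic energy above the minimum at the reactant end of the path at B3LYP-D3(BJ)/def2-SVP in the gas phase. Beside it stands a barrier of 25.7 kcal/mol in electronic energy above the minimum at the reactant end of the path at ωB97M-V/def2-TZVP//B3LYP-D3(BJ)/def2-SVP in the gas phase.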